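We have two molecules on the board. In `C1C[N+:1]([O-:7])=[CH:4]C1` the nitrogen N1 sits in a five-membered ring, carries O7 and is double-bonded to C4, a ring carbon with one hydrogen. As drawn, the positive charge stands on N1 and the negative charge on O7. In `C[C:8](C)=[CH:6][N+](=O)[O-]` the alkene joins C6, which carries the nitro group and one hydrogen, to C8, which carries two methyl groups.

We can pair the two ends O7 and C4 with the two alkene carbons in two ways. One way we call the nitro-bearing carbon at carbon: `C1C[N+:1]([O-:7])=[CH:4]C1.C[C:8](C)=[CH:6][N+](=O)[O-]>>C[C:8]1(C)[O:7][N:1]2CCC[C@@H:4]2[C@@H:6]1[N+](=O)[O-]`. Here C4-C6 forms and O7-C8 forms. The other way we call the nitro-bearing carbon at oxygen: `C1C[N+:1]([O-:7])=[CH:4]C1.C[C:8](C)=[CH:6][N+](=O)[O-]>>C[C:8]1(C)[C@@H:4]2CCC[N:1]2[O:7][C@@H:6]1[N+](=O)[O-]`. Here C4-C8 forms and O7-C6 forms. On both ways C4-N1 drops to a single bond and C6-C8 drops to a single bond. Each way comes as an endo and an exo path, with the nitro group as the reference. That makes four paths from the same two molecules.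

What would one expect from these structures alone? The forecaster reasoned that O7 would be the stronger donor end of the nitrone. The forecaster reasoned that the nitro group would make C8 the strongest acceptor site. It reasoned that matching these sites would bond O7 to C8 and C4 to C6. The forecaster argued that an oxygen should reach a carbon with two methyl groups more readily than C4 would. It expected the other orientation to force a carbon-carbon bond onto that carbon and to pair the weaker donor end with the stronger acceptor end. The forecaster expected that both paths at oxygen would lie clearly above both paths at carbon. The forecaster judged that the nitro group in the endo paths would meet the ring of the nitrone to a net cost. The forecaster expected that exo would lie below endo in each orientation. It expected that this gap would be smaller than the split between the orientations.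

Now the four barriers. The level is ωB97M-V/def2-TZVP//B3LYP-D3(BJ)/def2-SVP in the gas phase, the energies are given in electronic energy and a barrier is counted from the separated molecules, unless something else is named. The blind forecast that the barriers would rise in the order the exo nitro-bearing carbon at carbon path, the endo nitro-bearing carbon at carbon path, the exo nitro-bearing carbon at oxygen path and the endo nitro-bearing carbon at oxygen path does not hold: in rising order of the barrier in electronic energy above the separated molecules at ωB97M-V/def2-TZVP//B3LYP-D3(BJ)/def2-SVP in the gas phase: the endo nitro-bearing carbon at carbon path, 2.4 kcal/mol; the exo nitro-bearing carbon at carbon path, 4.9 kcal/mol; the endo nitro-bearing carbon at oxygen path, 13.5 kcal/mol, and the exo nitro-bearing carbon at oxygen path, 13.8 kcal/mol, about the same.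

Let us walk to the saddle points. By bond order is meant the Wiberg bond order in the IAO basis, at B3LYP-D3(BJ)/def2-SVP. In all four the reacting atoms form a ring of five atoms. We begin with lengths of 2.24 Å for C4-C6 and 1.83 Å for O7-C8 at the transition state of the endo nitro-bearing carbon at carbon path, and on average the two forming bonds stand at 44% of their change in bond order. Then comes lengths of 2.04 Å for C4-C8 and 2.05 Å for O7-C6 at the transition state of the endo nitro-bearing carbon at oxygen path, and on average the two forming bonds stand at 44% of their change in bond order. Its exo partner has lengths of 1.98 Å for C4-C8 and 2.15 Å for O7-C6 at the transition state of the exo nitro-bearing carbon at oxygen path, and on average the two forming bonds stand at 42% of their change in bond order. Back at carbon, the optimised structure has lengths of 2.19 Å for C4-C6 and 1.91 Å for O7-C8 at the transition state of the exo nitro-bearing carbon at carbon path, and on average the two forming bonds stand at 44% of their change in bond order. The transition state is central in all four paths.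

Now we set the pair at carbon side by side. The endo nitro-bearing carbon at carbon path is favoured over the exo nitro-bearing carbon at carbon path, of the paths computed. Put as an energy, the barrier in electronic energy above the separated molecules at ωB97M-V/def2-TZVP//B3LYP-D3(BJ)/def2-SVP in the gas phase of the exo nitro-bearing carbon at carbon path lies 2.5 kcal/mol above that of the endo nitro-bearing carbon at carbon path. Across the two orientations, the barrier in electronic energy above the separated molecules at ωB97M-V/def2-TZVP//B3LYP-D3(BJ)/def2-SVP in the gas phase of the endo nitro-bearing carbon at oxygen path lies 11.1 kcal/mol above that of the endo nitro-bearing carbon at carbon path. Likewise, the barrier in electronic energy above the separated molecules at ωB97M-V/def2-TZVP//B3LYP-D3(BJ)/def2-SVP in the gas phase of the exo nitro-bearing carbon at oxygen path lies 11.4 kcal/mol above that of the endo nitro-bearing carbon at carbon path.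

How evenly do the forming bonds come along? In rising order of the synchronicity at the transition state: the exo nitro-bearing carbon at oxygen path, 0.73, and the endo nitro-bearing carbon at carbon path, 0.78, and the endo nitro-bearing carbon at oxygen path, 0.78, about the same; the exo nitro-bearing carbon at carbon path, 0.84. On the oxygen side, at the transition state of the endo nitro-bearing carbon at oxygen path, C4-C8 is further along than O7-C6, and at the transition state of the exo nitro-bearing carbon at oxygen path, O7-C6 is less advanced than C4-C8.

Last come the products. In rising order of the reaction energy in electronic energy between the separate, relaxed molecules of the two sides at ωB97M-V/def2-TZVP//B3LYP-D3(BJ)/def2-SVP in the gas phase: the exo nitro-bearing carbon at carbon path, -36.3 kcal/mol; the endo nitro-bearing carbon at oxygen path, -34.0 kcal/mol, and the endo nitro-bearing carbon at carbon path, -33.5 kcal/mol, and the exo nitro-bearing carbon at oxygen path, -33.3 kcal/mol, about the same.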